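`CC[C:1](CC)=[C:9]=O.CO[C:8]#[CH:7]`

Note to self, drawing only for now. Two ethyl groups sit on C1 of the ketene `CC[C:1](CC)=[C:9]=O`, and C1 is double-bonded to C9, the central ketene carbon, which also carries the oxygen. In the alkyne `CO[C:8]#[CH:7]` a methoxy group sits on C8, and C7 at the other end of the triple bond carries one hydrogen. The product is `CC[C:1]1(CC)[C:9](=O)[C:8](OC)=[CH:7]1`. As drawn, from left to right, this step is a [2+2] cycloaddition of a ketene with an alkyne to a cyclobutenone. C1-C7 forms, joining the ethyl-bearing ketene carbon to the hydrogen-bearing alkyne carbon. C9-C8 forms as well, joining the central ketene carbon to the methoxy-bearing alkyne carbon. C1-C9 drops to a single bond, and C8-C7 drops to a double bond. The product is drawn with a four-membered ring of C1, C9, C8 and C7. C1 holds both ethyl groups, C9 is the ring ketone carbon, and the methoxy group stands on C8, at the ring's carbon-carbon double bond and next to the carbonyl. The level is B3LYP-D3(BJ)/def2-SVP throughout, and the kind of energy is electronic; no structure was relaxed in a solvent model: each such model acts on the gas-phase geometries as they are; as its zero a barrier has the separated molecules. From the gas phase to a conductor-like polarizable continuum model of acetonitrile this step's barrier goes from 19.1 kcal/mol to 18.6 kcal/mol: the change of medium shifts the barrier by -0.5 kcal/mol. With 80 steps of this class counted, the shifts centre on a median of -1.7 kcal/mol, with eight of ten inside -3.2 kcal/mol to -0.4 kcal/mol; this step belongs to those counted and lies within that span. If a further step of this class is in question, its barrier in the gas phase less 1.7 kcal/mol stands for the one in the conductor-like model of acetonitrile; the margin on that is 1.5 kcal/mol, the span's greatest distance from the median; the margin is on the shift alone, not on how true the continuum model is; the margin of this class is larger than half of its median shift (1.5 kcal/mol against 1.7 kcal/mol): in eight of ten counted steps the barrier shifts the same way, by -3.2 kcal/mol at one end and -0.4 kcal/mol at the other. For the step at hand, 19.1 kcal/mol less 1.7 kcal/mol gives 17.4 kcal/mol, while the conductor-like model of acetonitrile gives 18.6 kcal/mol, and that leaves 1.2 kcal/mol, inside the margin; had nothing been taken off, only 0.5 kcal/mol would lie between the two: this step is served better without the rule.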